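I begin with the drawing: `C([CH:2]=[CH2:6])N(C(=O)C)c1[c:7]c(O[C@H](C)c2ccccc2)nc(n1)SCCC>>c1c(cccc1)[C@@H](C)Oc1[c:7]2c(N(C[CH:2][CH2:6]2)C(=O)C)nc(SCCC)n1`. C7 is a ring carbon of the pyrimidine, and it carries neither hydrogen nor substituent. I take it as the radical centre. One neighbour of C7 bears the phenylethoxy group. The other neighbour bears a nitrogen. That nitrogen holds an acetyl group and an allyl group. C2 and C6 are the alkene carbons of the allyl group, and C6 is the terminal methylene. C2 stands next to the methylene on nitrogen. As drawn, the step is a closure of a six-membered ring by an aryl radical at an allyl group. Now the bonds. One bond forms: C6-C7. C6-C2 becomes single. Nothing is drawn as breaking. In the product, C2 carries the radical. I fix my reference for the alkene: the reactant has a C6-C2 length of 1.32 Å at the path's reactant end. Next question: how far apart are C6 and C7 at the saddle point, and how long is the alkene bond there? The computation returns C6-C7 measuring 2.33 Å in the transition structure and C6-C2 measuring 1.34 Å at the saddle point. I turn to the other side. With the ring closed, the computed structure has C6-C7 at 1.50 Å at the end of the path and C6-C2 measuring 1.49 Å in the path's last minimum. Now I need a height, and the convention comes with it: gas-phase free energy (298 K, 1 atm, low modes treated after Grimme) is meant, measured from the starting minimum. A neural network potential named OrbMol v2 gave both geometries and energies. How large is the barrier? The computation yields a 5.3 kcal/mol barrier. And where does the step come out? Computed, the step has a -40.7 kcal/mol reaction energy, from one end of the path to the other. A single initial conformer underlies the barrier. The potential approximates ωB97M-V/def2-TZVPD.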